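How much does the barrier of this step differ from one level of theory to another?

Let's begin with the structures, before any number: `O=C1CC[N+:6](=[CH2:2])[N-:8]1.C[Se][CH:7]=[CH2:9]>>C[Se][C@H:7]1[N:8]2C(=O)CC[N:6]2[CH2:2][CH2:9]1`. Look at the groups around the reacting atoms. C2 is a methylene end on N6, and N6 carries the positive formal charge in the five-membered ring. N8, the neighbour of N6, carries the negative formal charge and is bonded to the carbonyl carbon of that ring. On the alkene, C7 bears the methylseleno group, and C9 is a plain methylene end. Two bonds form: C2-C9 and N8-C7. C2-N6 drops to a single bond, and C9-C7 drops to a single bond too. The methylene end of the ring molecule thus meets the methylene end of the alkene, and the carbon with selenium on it meets N8.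

The step drawn here, read from left to right, is a 1,3-dipolar cycloaddition of an azomethine imine to an alkene.

The saddle point of this step has the endo shape. It and the minima on both sides were optimised at B3LYP-D3(BJ)/def2-SVP in the gas phase, and each other level here is a single point on those geometries. Two questions are open. How large is the shift on going to each other level? And how high is the barrier at each level? In what follows, energies are given in electronic energy at B3LYP-D3(BJ)/def2-SVP in the gas phase and a barrier is counted from the separated molecules, unless something else is named.

With a different basis set, from B3LYP-D3(BJ)/def2-SVP to B3LYP-D3(BJ)/6-31G(d)//B3LYP-D3(BJ)/def2-SVP the barrier, counted from the separated molecules, moves by 0.6 kcal/mol: the two values count as about the same; both barriers are in electronic energy in the gas phase. With a different functional on the basis set of the geometry's own level, from B3LYP-D3(BJ)/def2-SVP to PBE0-D3(BJ)/def2-SVP//B3LYP-D3(BJ)/def2-SVP the barrier, counted from the separated molecules, falls by 1.2 kcal/mol; both barriers are in electronic energy in the gas phase. With the remaining functional on that basis set, from B3LYP-D3(BJ)/def2-SVP to ωB97X-D/def2-SVP//B3LYP-D3(BJ)/def2-SVP the barrier, counted from the separated molecules, rises by 3.0 kcal/mol; both barriers are in electronic energy in the gas phase.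

Now the barriers themselves. At the geometry's own level, the calculation gives a 2.3 kcal/mol barrier above the separated molecules, in electronic energy at B3LYP-D3(BJ)/def2-SVP in the gas phase. The different basis set brings a 1.7 kcal/mol barrier above the separated molecules, in electronic energy at B3LYP-D3(BJ)/6-31G(d)//B3LYP-D3(BJ)/def2-SVP in the gas phase. Seen from the complex, the saddle point has a 12.1 kcal/mol barrier above the complex of the two partners, in electronic energy at B3LYP-D3(BJ)/6-31G(d)//B3LYP-D3(BJ)/def2-SVP in the gas phase. Keep basis-set superposition in mind: with a double-zeta basis, partners that sit close use each other's basis functions, so the complex and the saddle point both come out a few kcal/mol too low relative to the separated molecules.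

The next functional takes the same two starting points. The saddle point comes out with a 1.1 kcal/mol barrier above the separated molecules, in electronic energy at PBE0-D3(BJ)/def2-SVP//B3LYP-D3(BJ)/def2-SVP in the gas phase. Seen from the complex once again, it has a 10.8 kcal/mol barrier above the complex of the two partners, in electronic energy at PBE0-D3(BJ)/def2-SVP//B3LYP-D3(BJ)/def2-SVP in the gas phase. The remaining level gives the saddle point a 5.3 kcal/mol barrier above the separated molecules, in electronic energy at ωB97X-D/def2-SVP//B3LYP-D3(BJ)/def2-SVP in the gas phase.

What about the two ends of the path? How far apart do the two sides lie in energy at each level? The geometry's own level has a reaction energy that comes to -44.8 kcal/mol between the separate, relaxed molecules of the two sides, in electronic energy at B3LYP-D3(BJ)/def2-SVP in the gas phase. The different basis set brings a reaction energy that comes to -44.9 kcal/mol between the separate, relaxed molecules of the two sides, in electronic energy at B3LYP-D3(BJ)/6-31G(d)//B3LYP-D3(BJ)/def2-SVP in the gas phase. The next functional brings a reaction energy that comes to -53.5 kcal/mol between the separate, relaxed molecules of the two sides, in electronic energy at PBE0-D3(BJ)/def2-SVP//B3LYP-D3(BJ)/def2-SVP in the gas phase. The remaining level, finally, has a reaction energy that comes to -52.6 kcal/mol between the separate, relaxed molecules of the two sides, in electronic energy at ωB97X-D/def2-SVP//B3LYP-D3(BJ)/def2-SVP in the gas phase. Outside that comparison, ωB97M-V/def2-TZVP, which benchmarks usually find more accurate, gives this step a barrier of 8.9 kcal/mol above the separated molecules and a reaction energy of -46.0 kcal/mol on the same geometries.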